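Along the chain of three nitrogen atoms in `CC[N-:7]/[N+:6](C)=[N:8]/C`, N7 bears an ethyl group and a formal negative charge, N6 bears a methyl group and a formal positive charge, and N8 bears a methyl group and a double bond to N6. In `C1[CH:2]=[CH:3]1`, C2 and C3 are the two doubly bonded carbon atoms; each bears one hydrogen, and both are bonded to the same methylene group, which closes a ring of three carbon atoms. No other group sits on either alkene carbon. The whole step reads `CC[N-:7]/[N+:6](C)=[N:8]/C.C1[CH:2]=[CH:3]1>>CC[N:7]1[N:6](C)[N:8](C)[C@@H:2]2C[C@H:3]12`. The step drawn here, read from left to right, is a 1,3-dipolar cycloaddition of an azimine to an alkene.

The azimine supplies N7, N6 and N8, and the alkene supplies C2 and C3. Two bonds form, N8-C2 and N7-C3, and no bond is drawn as breaking. N8-N6 drops to a single bond, and C2-C3 drops to a single bond. N7-N6 is drawn as a single bond on both sides. The two alkene carbons bear like groups, whereas the two outer nitrogen atoms bear unlike ones: a methyl group on N8 and an ethyl group on N7. In the product, `CC[N:7]1[N:6](C)[N:8](C)[C@@H:2]2C[C@H:3]12`, N7, N6, N8, C2 and C3 make up a five-membered ring, which shares the C2-C3 bond with a ring of three carbon atoms. N6 stands between N7 and N8 and keeps its methyl group, while N7 keeps its ethyl group and N8 its methyl group. C2 now has four single bonds, to N8, C3, the methylene carbon and hydrogen, and C3 has four single bonds, to N7, C2, the methylene carbon and hydrogen. The product as drawn has no double bond and carries no formal charge.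

The calculation follows a path from the saddle point down to both ends. At that saddle point the reacting atoms form a ring of five atoms, and the shape is exo. The methylene group bonded to both C2 and C3 points away from the dipole's middle atom, N6. How far have N8-C2 and N7-C3 come at that point?

Counted from the complex of the two partners, the energies are electronic, at B3LYP-D3(BJ)/def2-SVP in the gas phase; how far a bond has come is measured by the share made of its change in Wiberg bond order from end to end of the path. 12.2 kcal/mol is the barrier, -48.0 kcal/mol the reaction energy. The saddle point has N8-C2 at 2.18 Å (bond order 0.32) and N7-C3 at 2.33 Å (bond order 0.28). There the two forming bonds have come 30% of their way on the mean; in its class, 227 steps computed alike, the median is 38% and eight of ten lie between 33% and 41%: this step lies under the lower end of that span. Halved at the median of their reaction energies, -29.2 kcal/mol, these steps show a median of 37% at the saddle points of the more downhill half and of 39% in the other half: in this class the bonds have come less far at the saddle points of the more downhill steps; this step is of the more downhill half. Its class beside two others computed alike, in the order of their median reaction energies; each gives that median and the median of how far the bonds have come at the saddle points: a gas-phase insertion of a singlet carbene into the O-H bond of a single alcohol molecule, 86 steps: -65.5 kcal/mol, 48%; this step's class, 227 steps: -29.2 kcal/mol, 38%; a [1,5]-sigmatropic shift of an acyl group around a cyclopentadiene ring, 184 steps: -2.7 kcal/mol, 49%. In this step's class the bonds have come within 5 points of the class's median in eight of ten or more of the steps: so much to allow for on a next step of the class; less far the more downhill that next step is.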